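The bonds to be made in `c1ccc([C:7]([CH:1]=[C:6]=[O:10])=[O:2])cc1.C[C:4](C(F)F)=[O:9]>>C[C@:4]1(C(F)F)[O:2][C:7](c2ccccc2)=[CH:1][C:6](=[O:10])[O:9]1` are O2-C4 and C6-O9, and the atoms joined in the reactants all stay joined. The step drawn here, read from left to right, is a [4+2] cycloaddition of an alpha-oxoketene with a carbonyl compound to a 1,3-dioxin-4-one.

One partner, `c1ccc([C:7]([CH:1]=[C:6]=[O:10])=[O:2])cc1`, carries a phenyl ring on C7. C7 bears O2 as a ketone carbonyl oxygen and is joined to C1, a carbon with one hydrogen. C1 is doubly bonded to C6, and C6 is doubly bonded to O10: C1, C6 and O10 form the ketene end of the molecule. The reacting chain of this partner runs O2, C7, C1, C6, four atoms with a double bond at each end. The other partner, `C[C:4](C(F)F)=[O:9]`, is a ketone: its carbonyl carbon C4 carries the oxygen O9, a methyl group and a difluoromethyl group. It brings two reacting atoms, C4 and O9. O2 at one end of the chain attaches to C4, and C6 at the other end attaches to O9. Within the chain, O2-C7 drops to a single bond, C7-C1 rises to a double bond, and C1-C6 drops to a single bond. In the ketone partner, C4-O9 drops to a single bond. What is new in `C[C@@:4]1(C(F)F)[O:9][C:6](=[O:10])[CH:1]=[C:7](c2ccccc2)[O:2]1` is a six-membered ring with two oxygen atoms, O2 and O9, both bound to C4. C4 now bears four different groups, methyl, difluoromethyl, O2 and O9, and is drawn as a stereocentre of one configuration. C7 bears the phenyl ring on the ring double bond, and C6 holds O10 as the carbonyl oxygen of a ring ester.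

Gas phase, electronic energies, barriers from the complex of the two partners; the geometries come from B3LYP-D3(BJ)/def2-SVP. From the separated molecules this step's barrier at B3LYP-D3(BJ)/def2-SVP reads -2.9 kcal/mol: the minus sign means that the saddle point lies below them; they first bind to a complex 9.8 kcal/mol below them, and from that complex the barriers here are counted. The depth of the complex is no sharp number here: in a double-zeta basis close partners borrow each other's basis functions, and that lowers both the complex and the transition state by a few kcal/mol against the separated molecules. From B3LYP-D3(BJ)/def2-SVP to ωB97M-V/def2-TZVP this step's barrier goes from 6.9 kcal/mol to 10.4 kcal/mol: by +3.5 kcal/mol. Of its class 248 steps are computed alike: for them that move has a median of +3.2 kcal/mol, and eight of ten lie between +2.1 kcal/mol and +3.8 kcal/mol: this step lies inside that span. Add the class's median to a barrier at B3LYP-D3(BJ)/def2-SVP: in eight of ten or more of these steps the sum lay within 1.1 kcal/mol of the barrier at ωB97M-V/def2-TZVP; on a next step of the class allow for as much. For this step too the sum came within the allowance: 10.1 kcal/mol, 0.3 kcal/mol from its barrier at ωB97M-V/def2-TZVP; taken as it is, the barrier at B3LYP-D3(BJ)/def2-SVP misses that at ωB97M-V/def2-TZVP by 3.5 kcal/mol; this step is itself among the 248 steps counted.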